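What do the drawn structures alone tell us about `CNC(=O)[NH:6][CH:1](C)[CH3:4]>>CNC(=O)/[NH+:6]=[C-:1]/C.[CH4:4]`? In `CNC(=O)[NH:6][CH:1](C)[CH3:4]`, C1 carries four neighbours: the hydrogen H1, the methyl carbon C4, a second methyl group that takes no part, and the nitrogen N6. N6 bears a hydrogen of its own and is joined on its other side to the carbonyl carbon of the urea unit, whose far nitrogen holds a methyl group. On the product side stand methane, `[CH4:4]`, and the fragment `CNC(=O)/[NH+:6]=[C-:1]/C`, drawn with a negative formal charge on C1 and a positive one on N6.

Which bonds have to change for this? The bond C1-C4 breaks, the bond C1-H1 breaks, and the bond C4-H1 forms. Both groups leave from the same carbon and end up joined to each other. At the saddle point the reacting atoms C1, C4 and H1 form a ring of three atoms.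

Before any energy is quoted, a sceptic has to know what kind of number is meant. The convention is this: what follows is electronic energy at B3LYP-D3(BJ)/def2-SVP in the gas phase wherever nothing else is named, with each barrier counted from the minimum at the reactant end of the path.

How high is the climb where the geometries were optimised? The calculation gives a 77.6 kcal/mol barrier in electronic energy above the minimum at the reactant end of the path at B3LYP-D3(BJ)/def2-SVP in the gas phase. And where does the path end? The calculation gives a reaction energy of 52.0 kcal/mol in electronic energy between the minima at the two ends of the path at B3LYP-D3(BJ)/def2-SVP in the gas phase.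

How does the number depend on the dispersion term? With that term left out, the calculation gives a 77.1 kcal/mol barrier in electronic energy above the minimum at the reactant end of the path at B3LYP/def2-SVP//B3LYP-D3(BJ)/def2-SVP in the gas phase. Put as a shift, at B3LYP-D3(BJ)/def2-SVP, in electronic energy, the D3(BJ) dispersion term moves the barrier, counted from the minimum at the reactant end of the path, by 0.5 kcal/mol, which counts as about the same. For the two ends of the path the same treatment yields a reaction energy of 49.7 kcal/mol in electronic energy between the minima at the two ends of the path at B3LYP/def2-SVP//B3LYP-D3(BJ)/def2-SVP in the gas phase.

What does another functional with another basis set make of the same step? The calculation then gives an 84.1 kcal/mol barrier in electronic energy above the minimum at the reactant end of the path at M06-2X/def2-TZVP//B3LYP-D3(BJ)/def2-SVP in the gas phase, alongside a reaction energy of 54.5 kcal/mol in electronic energy between the minima at the two ends of the path at M06-2X/def2-TZVP//B3LYP-D3(BJ)/def2-SVP in the gas phase. As for the distance from the starting value, going from B3LYP-D3(BJ)/def2-SVP to M06-2X/def2-TZVP//B3LYP-D3(BJ)/def2-SVP, in electronic energy in the gas phase, raises the barrier, counted from the minimum at the reactant end of the path, by 6.5 kcal/mol.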